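Notes to self. Structures first: `C/[C:9]([N:3]=[C:4]=O)=[N:1]/[NH:7][CH3:2]>>[H]/[N:7]=[N:1]\[C:9](C)=[N:3]/[C:4](=O)[CH3:2]`. On the left, N7 carries C2 and a hydrogen and is joined to N1. N1 is double-bonded to C9, which bears a methyl group and N3. N3 is double-bonded to C4, the central carbon of the isocyanate group. On the right, C2 sits on C4, which keeps its oxygen, and N7 keeps its hydrogen and is double-bonded to N1.

C2-C4 forms and C2-N7 breaks, so the methyl group moves from N7 to C4 across the chain N7, N1, C9, N3, C4. The reacting atoms form a ring of six atoms at the transition state. N1-N7 and C9-N3 each rise to a double bond, while C9-N1 and C4-N3 each drop to a single bond.

The forecaster reasoned that a methyl group would be a poor migrator, since its carbon would have to be held by two long, weak partial bonds at once. The barrier should still sit somewhat below that of a purely hydrocarbon methyl shift, thanks to polar assistance from the isocyanate group. The forecaster judged that the methyl could not be stabilised as a free species, so the two bonds should change together. The forecaster expected an exothermic step to pull the transition state toward the reactant side, but it reasoned that the reorganisation around the methyl carbon would keep it central. The forecaster concluded that the path would run in one smooth stage through a single transition state.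

Now the path. What follows is electronic energy at B3LYP-D3(BJ)/def2-SVP in the gas phase wherever nothing else is named, with each barrier counted from the minimum at the reactant end of the path. Also, bond orders are Wiberg bond orders in the IAO basis.

Watch C2-N7 and C2-C4: 3% into the stretch of the path in which the bonds change, the electronic energy at B3LYP-D3(BJ)/def2-SVP in the gas phase stands at 36.5 kcal/mol above the minimum at the reactant end of the path; C2-C4 is 2.40 Å long (bond order 0.04), C2-N7 is 1.67 Å long (0.93).

Where does the transition state lie? The transition state comes at 53% of the stretch of the path in which the bonds change. The blind forecast that the transition state would be central holds: judged by how far the bond changes have come, the transition state is central.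

The calculation finds a 70.4 kcal/mol barrier in electronic energy above the minimum at the reactant end of the path at B3LYP-D3(BJ)/def2-SVP in the gas phase. Beside it stands a 71.9 kcal/mol barrier in electronic energy above the minimum at the reactant end of the path at ωB97M-V/def2-TZVP//B3LYP-D3(BJ)/def2-SVP in the gas phase. On the height: the blind forecast of 40.0 kcal/mol for the barrier in electronic energy above the minimum at the reactant end of the path at B3LYP-D3(BJ)/def2-SVP in the gas phase was 30.4 kcal/mol too low.

As for the shape of the path, the blind forecast that the path would run in one stage holds: along the path the bonds change in one stage.

C2-N7 is half changed at 48% of the stretch of the path in which the bonds change, and C2-C4 is half changed at 58% of that stretch. The blind forecast that the two bonds would change together along the path is one that the numbers lean against: they put C2-N7 ahead, though not by enough on every measure for a firm call.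

Then C2-C4 and C2-N7 once more: 77% into the stretch of the path in which the bonds change, the electronic energy at B3LYP-D3(BJ)/def2-SVP in the gas phase stands at 59.4 kcal/mol above the minimum at the reactant end of the path; C2-C4 is 1.81 Å long (bond order 0.76), C2-N7 is 2.28 Å long (0.13).

At 77% of that stretch the path is not yet at its end: the energy there lies 35.1 kcal/mol above the minimum at the product end of the path. The calculation gives a 24.3 kcal/mol reaction energy in electronic energy between the minima at the two ends of the path at B3LYP-D3(BJ)/def2-SVP in the gas phase. At this level the step is uphill, so the forecaster's expectation of an exothermic step does not hold.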